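I start with the bonds to be made and broken in `CS(=O)(=O)n1[cH:2][cH:1][cH:7][cH:3]1.COC(=O)C[CH:6]=[O:8]>>COC(=O)C[C@H:6]1[C@H:2]2N(S(C)(=O)=O)[C@H:3]([CH:7]=[CH:1]2)[O:8]1`. C2-C6 forms. C3-O8 forms. I read the labels off the ring of `CS(=O)(=O)n1[cH:2][cH:1][cH:7][cH:3]1`. C2 and C3 both sit on the nitrogen, and that nitrogen carries the methylsulfonyl group. C1 is bonded to C2, C7 is bonded to C3, and C1 is bonded to C7. In `COC(=O)C[CH:6]=[O:8]` the aldehyde carbon C6 is double-bonded to O8 and carries the methylene that bears the ester group. C6-O8 drops to a single bond. C2-C1 drops to a single bond, C7-C3 drops to a single bond, and C1-C7 rises to a double bond. The product `COC(=O)C[C@@H:6]1[O:8][C@H:3]2[CH:7]=[CH:1][C@@H:2]1N2S(C)(=O)=O` keeps the nitrogen as a bridge between C2 and C3, with a new ring through C6 and O8.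

The step drawn here, read from left to right, is a hetero-Diels-Alder reaction of a diene with a heterodienophile. The transition state is exo, with the reacting atoms in a ring of six atoms.

Now I fix the geometry. The saddle point and the minima on both sides were optimised at B3LYP-D3(BJ)/def2-SVP. Every other level I use is a single point on these structures. That leaves three questions. How high is the barrier at the geometry's own level? How far does that number differ at the other levels? What reaction energy does each level give?

Unless something else is named, an energy here is an electronic energy at B3LYP-D3(BJ)/def2-SVP in the gas phase and a barrier is counted from the separated molecules. For this step the calculation gives a barrier that comes to 24.3 kcal/mol above the separated molecules, in electronic energy at B3LYP-D3(BJ)/def2-SVP in the gas phase. With it comes an 8.3 kcal/mol reaction energy between the separate, relaxed molecules of the two sides, in electronic energy at B3LYP-D3(BJ)/def2-SVP in the gas phase. I hold those two as my reference.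

Now I change the level and keep the structures. I begin with B3LYP/6-31G(d). Here the saddle point stands at a barrier that comes to 33.8 kcal/mol above the separated molecules, in electronic energy at B3LYP/6-31G(d)//B3LYP-D3(BJ)/def2-SVP in the gas phase. Next to it I put a 14.2 kcal/mol reaction energy between the separate, relaxed molecules of the two sides, in electronic energy at B3LYP/6-31G(d)//B3LYP-D3(BJ)/def2-SVP in the gas phase. From B3LYP-D3(BJ)/def2-SVP to B3LYP/6-31G(d)//B3LYP-D3(BJ)/def2-SVP the barrier, counted from the separated molecules, rises by 9.5 kcal/mol; both barriers are in electronic energy in the gas phase.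

Next I keep the basis set of the geometry's own level and change the functional. That brings me to ωB97X-D/def2-SVP. The same saddle point now has a barrier that comes to 26.2 kcal/mol above the separated molecules, in electronic energy at ωB97X-D/def2-SVP//B3LYP-D3(BJ)/def2-SVP in the gas phase. The two sides of the step come with a 4.9 kcal/mol reaction energy between the separate, relaxed molecules of the two sides, in electronic energy at ωB97X-D/def2-SVP//B3LYP-D3(BJ)/def2-SVP in the gas phase. From B3LYP-D3(BJ)/def2-SVP to ωB97X-D/def2-SVP//B3LYP-D3(BJ)/def2-SVP the barrier, counted from the separated molecules, rises by 1.9 kcal/mol; both barriers are in electronic energy in the gas phase.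

Two levels remain, with one functional and two basis sets. I take M06-2X/6-311+G(d,p) now. On those geometries I get a barrier that comes to 27.4 kcal/mol above the separated molecules, in electronic energy at M06-2X/6-311+G(d,p)//B3LYP-D3(BJ)/def2-SVP in the gas phase. Beside it stands a 5.5 kcal/mol reaction energy between the separate, relaxed molecules of the two sides, in electronic energy at M06-2X/6-311+G(d,p)//B3LYP-D3(BJ)/def2-SVP in the gas phase. From B3LYP-D3(BJ)/def2-SVP to M06-2X/6-311+G(d,p)//B3LYP-D3(BJ)/def2-SVP the barrier, counted from the separated molecules, rises by 3.1 kcal/mol; both barriers are in electronic energy in the gas phase.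

I finish with M06-2X/def2-TZVP. On the same geometries the step has a barrier that comes to 30.7 kcal/mol above the separated molecules, in electronic energy at M06-2X/def2-TZVP//B3LYP-D3(BJ)/def2-SVP in the gas phase. For the two sides I write down an 8.2 kcal/mol reaction energy between the separate, relaxed molecules of the two sides, in electronic energy at M06-2X/def2-TZVP//B3LYP-D3(BJ)/def2-SVP in the gas phase. From B3LYP-D3(BJ)/def2-SVP to M06-2X/def2-TZVP//B3LYP-D3(BJ)/def2-SVP the barrier, counted from the separated molecules, rises by 6.4 kcal/mol; both barriers are in electronic energy in the gas phase.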